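The question is how high the barrier of the step `COC/[CH:3]=[CH:4]/[CH:9]=[CH2:6].O=C[C:2](Cl)=[CH2:5]>>COC[C@@H:3]1[CH:4]=[CH:9][CH2:6][C@@:2](Cl)(C=O)[CH2:5]1` comes out, how that figure depends on the level of theory, and where the step leads. The diene runs from C3 through C4 and C9 to C6; C3 carries a methoxymethyl group, and C6 is a methylene end. In the dienophile, C2 carries both a chlorine and a formyl group and is double-bonded to C5, a second methylene end. Two bonds form, C6-C2 and C3-C5, and a six-membered ring closes. The double bonds C4-C3, C6-C9 and C2-C5 each drop to a single bond, and C9-C4 rises to a double bond. The transition state treated here is the exo one, with the formyl group s-cis to the C2-C5 double bond and with a ring of six reacting atoms.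

As drawn, from left to right, this step is a Diels-Alder reaction.

From these structures one would expect the formyl group and the chlorine on C2 to make the dienophile electron poor. The forecaster judged that the methoxymethyl group on C3 would donate only weakly through its methylene. One would therefore expect a fairly easy concerted step. The forecaster reasoned that two pi bonds would become two sigma bonds in the new ring, so the step should release much energy. It reasoned that the new quaternary carbon bearing the chlorine would temper that release somewhat.

The setting, unless another is named: electronic energy, ωB97M-V/def2-TZVP//B3LYP-D3(BJ)/def2-SVP, the gas phase, with a barrier measured from the separated molecules.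

For this saddle point the calculation gives a barrier that comes to 17.3 kcal/mol in electronic energy above the separated molecules at ωB97M-V/def2-TZVP//B3LYP-D3(BJ)/def2-SVP in the gas phase. The blind forecast of 17.5 kcal/mol for the barrier in electronic energy above the separated molecules at ωB97M-V/def2-TZVP//B3LYP-D3(BJ)/def2-SVP in the gas phase was 0.2 kcal/mol too high, which counts as a hit.

Keeping the same structures and changing the method, the barrier in electronic energy above the separated molecules in the gas phase, always with the saddle point and the minima on both sides as optimised at B3LYP-D3(BJ)/def2-SVP, comes to 9.4 kcal/mol at B3LYP-D3(BJ)/def2-SVP, 13.6 kcal/mol at M06-2X/6-311+G(d,p), 13.6 kcal/mol at ωB97X-D/def2-SVP, 17.6 kcal/mol at ωB97X-D/def2-TZVP and 17.3 kcal/mol at ωB97M-V/def2-TZVP. Each of these can also be read as a shift. Set against B3LYP-D3(BJ)/def2-SVP, M06-2X/6-311+G(d,p)//B3LYP-D3(BJ)/def2-SVP raises the barrier, counted from the separated molecules, by 4.2 kcal/mol; both barriers are in electronic energy in the gas phase. In the same way, set against B3LYP-D3(BJ)/def2-SVP, ωB97X-D/def2-SVP//B3LYP-D3(BJ)/def2-SVP raises the barrier, counted from the separated molecules, by 4.2 kcal/mol; both barriers are in electronic energy in the gas phase. Finally, set against B3LYP-D3(BJ)/def2-SVP, ωB97X-D/def2-TZVP//B3LYP-D3(BJ)/def2-SVP raises the barrier, counted from the separated molecules, by 8.2 kcal/mol; both barriers are in electronic energy in the gas phase.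

What remains is where the step leads. The path has a -45.2 kcal/mol reaction energy in electronic energy between the minima at the two ends of the path at ωB97M-V/def2-TZVP//B3LYP-D3(BJ)/def2-SVP in the gas phase. It also has a -40.5 kcal/mol reaction energy in electronic energy between the minima at the two ends of the path at B3LYP-D3(BJ)/def2-SVP in the gas phase. The two sides have a -48.8 kcal/mol reaction energy in electronic energy between the separate, relaxed molecules of the two sides at ωB97M-V/def2-TZVP//B3LYP-D3(BJ)/def2-SVP in the gas phase. The blind forecast of -38.0 kcal/mol for the reaction energy in electronic energy between the separate, relaxed molecules of the two sides at ωB97M-V/def2-TZVP//B3LYP-D3(BJ)/def2-SVP in the gas phase was 10.8 kcal/mol too high.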